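On the board we have two open-chain molecules and one ring: `C[C:1]#[N+:6][CH2-:5].C/[CH:3]=[CH:4]/C=O>>C[C:1]1=[N:6][CH2:5][C@@H:3](C)[C@@H:4]1C=O`. Partner A is `[CH2-:5][N+:6]#[C:1]C`, which bears C1, C5 and N6, and partner B is `C/[CH:3]=[CH:4]/C=O`, which bears C3 and C4. Partner A is drawn with a carbanionic methylene end on a positive nitrogen that is triply bonded to a methyl-bearing carbon; partner B is a trans alkene with a methyl group at one end and an aldehyde group at the other. Two bonds form, C1-C4 and C5-C3, and a five-membered ring with a carbon-nitrogen double bond results. For the path itself, where the path begins, the two partners lie side by side in one complex.

The IAO charges on the labelled atoms, at B3LYP-D3(BJ)/def2-SVP, in e, each at the reactant end of the path, at the transition state and at the product end: C1 -0.05, 0.12, 0.17; N6 0.01, -0.01, -0.28; C5 -0.31, -0.30, -0.14; C4 -0.20, -0.22, -0.19; C3 -0.07, -0.11, -0.10.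

C1 is the carbon of partner A that carries the methyl group and is drawn with the triple bond to N6, and among the labelled atoms C1 has become more positive by 0.17 e on the way to the transition state, more than any other. We draw a line around C1, N6 and C5 with their hydrogens and the methyl group, and partner A as a whole bears a net charge of +0.22 e at the transition state: it has given up that much negative charge to the other partner. The larger part of the shift in charge on the labelled atoms takes place after the transition state.

Bond by bond, the Wiberg order (IAO basis, at B3LYP-D3(BJ)/def2-SVP) at the reactant end of the path, the transition state, the product end: C1-C4 0.01, 0.12, 0.94; C5-C3 0.00, 0.25, 0.98; C4-C3 1.81, 1.60, 0.98; C5-N6 1.59, 1.38, 1.02.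

A synchronicity of 1 would mean that the bonds that form or break (C1-C4 and C5-C3) have all gone through the same share of their change in bond order at the transition state; it is 0.64, and the bonds that only change their order are not counted in it. C5 is the methylene end of partner A, and C3 is the alkene carbon of partner B that bears the methyl group, one position away from the aldehyde-bearing C4. The transition state has a single imaginary frequency of 231i cm-1; of the stretching of the two forming bonds in that mode C5-C3 makes up the largest share, 80%. C1 lies elsewhere in partner A than the C5-C3 bond, joined to C5 through N6. For the height of this transition state, in which the aldehyde carbonyl group is s-trans to the reacting C4-C3 double bond, the calculation gives a barrier in electronic energy above the separated molecules at ωB97M-V/def2-TZVP//B3LYP-D3(BJ)/def2-SVP in the gas phase that comes to 1.4 kcal/mol.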